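The forecaster had the drawn structures, the list of bonds that change, the method and the medium. It had no energy, no optimised geometry and no bond order. The starting material is `[H]/N=C(/C)[C@H](N)COC`, and with labels it reads `[H]/N=[C:7](/C)[C@H:5](N)[CH2:1][O:9]C`. The imine carbon C7 is bonded to C5, the carbon that carries the amino group. C5 is bonded to the methylene carbon C1, and C1 carries the methoxy oxygen O9. The products are `[CH2:1]=[CH:5]N` and `[H]/N=[C:7](/C)[O:9]C`. To get there, C7-O9 forms, C5-C7 breaks and C1-O9 breaks, and C5-C1 rises to a double bond. The four atoms O9, C1, C5 and C7 close a ring of four at the transition state.

The forecaster reasoned that a shift of an alkoxy group through such a four-centre ring, joined to a carbon-carbon cleavage, should be costly for a neutral molecule with no ionic help. It thought that the amino group on C5 could ease the loosening at that carbon, and that the imine nitrogen could take up density as the oxygen arrives. Even with that help, the forecaster expected a barrier above those of ordinary polar steps. For the geometry, the forecaster pictured both breaking bonds as stretched but still partly intact, and it expected the carbon-carbon bond to be the more stretched of the two. The forecaster argued that one carbon-oxygen bond is traded for another and a carbon-carbon single bond for a new double bond, so that the two ends of the path should lie close in energy. From this balance the forecaster concluded that the transition state would be central.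

Now the optimised structures, starting with the carbon-carbon bond. The starting geometry has C5-C7 at 1.54 Å at the reactant end of the path, and the saddle point has C5-C7 at 1.88 Å at the transition state. For this distance, the forecast of 2.15 Å for C5-C7 is 0.27 Å longer than the calculated value. The bond from the methylene carbon to oxygen comes next: it starts as C1-O9 at 1.41 Å at the reactant end of the path and is found as C1-O9 at 1.91 Å at the transition state. The forecast of 1.95 Å for C1-O9 is 0.04 Å longer than the calculated value and counts as a hit. The guess that the carbon-carbon bond would be the more stretched of the two does not hold, since C1-O9 has lengthened more. The new bond to the imine carbon appears as C7-O9 at 1.67 Å, on its way to C7-O9 at 1.36 Å at the product end of the path. The saddle point carries a single imaginary frequency of 711i cm-1, and of the stretching of the three forming and breaking bonds in the imaginary mode, C5-C7 makes up 47%.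

How far each bond has come needs a measure; the charges are IAO charges and the bond orders are of Wiberg's kind, in the IAO basis. On that measure C7-O9 has made 56% of its change in bond order at the transition state, and C1-O9 has made 57% of its change in bond order. For the carbon-carbon bond, C5-C7 has made 45% of its change in bond order. Over all of them, the three forming and breaking bonds have made 53% of their change in bond order on average. As to where the saddle point sits on the path, the blind forecast that the transition state would be central holds: the transition state is central.

That leaves the cost of the step. A word on conventions: energies are given in electronic energy at B3LYP-D3(BJ)/def2-SVP in the gas phase, unless something else is named, and a barrier is counted from the minimum at the reactant end of the path. The two ends of the path are linked by a reaction energy in electronic energy between the minima at the two ends of the path at B3LYP-D3(BJ)/def2-SVP in the gas phase that comes to 3.3 kcal/mol. Between them the calculation finds a 74.2 kcal/mol barrier in electronic energy above the minimum at the reactant end of the path at B3LYP-D3(BJ)/def2-SVP in the gas phase. On the height of that climb, the blind forecast of 52.0 kcal/mol for the barrier in electronic energy above the minimum at the reactant end of the path at B3LYP-D3(BJ)/def2-SVP in the gas phase lies 22.2 kcal/mol under the calculated value.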